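Let us begin with what the board shows. The reaction as drawn is `O=[N+]([O-])c1ccc([S-:7])cc1.C=C[CH2:3][F:5]>>C=C[CH2:3][S:7]c1ccc([N+](=O)[O-])cc1.[F-:5]`. One partner is a benzene ring with two groups opposite each other: a nitro group on one carbon and, on the carbon across the ring, S7, which carries a formal negative charge. The other partner is a chain of three carbons. C3 is its methylene end; it bears F5, and its other neighbour is a carbon of a carbon-carbon double bond. So C3 has a fluorine on it and a vinyl group next to it, and S7 has the benzene ring on it.

Now we read across the arrow. S7-C3 forms and C3-F5 breaks. The double bond and the ring with its nitro group stand on both sides as drawn. The negative charge sits on S7 on the left and on F5 on the right, and the sulfur on the right has two carbon neighbours. As drawn, from left to right, this step is a bimolecular nucleophilic substitution of an alkyl halide by an anion.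

So one carbon, C3, is the place where both changes happen. What stays open is how the two changes share the path, and what the path costs. Two conventions go on the board. Energies are given in electronic energy at B3LYP-D3(BJ)/ma-def2-SVP (with p functions on hydrogen) in a conductor-like polarizable continuum model of acetonitrile and a barrier is counted from the complex of the two partners, unless something else is named; the geometries were optimised in that medium too. By bond order is meant the Wiberg bond order in the IAO basis, by charge the IAO charge.

Let us walk along the path from the reactant end. Where on the way does the transition state lie? The transition state comes at 45% of the stretch of the path in which the bonds change. In the calculation, we look at S7-C3 and C3-F5: the point at 45% of the stretch of the path in which the bonds change has an electronic energy at B3LYP-D3(BJ)/ma-def2-SVP (with p functions on hydrogen) in a conductor-like polarizable continuum model of acetonitrile of 22.9 kcal/mol above the complex of the two partners, with 2.51 Å for S7-C3 (bond order 0.39), 2.04 Å for C3-F5 (0.28).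

How much energy does the transition state cost? The climb comes out as a barrier of 22.9 kcal/mol above the complex of the two partners, in electronic energy at B3LYP-D3(BJ)/ma-def2-SVP (with p functions on hydrogen) in a conductor-like polarizable continuum model of acetonitrile. Beside it stands a barrier of 30.5 kcal/mol above the complex of the two partners, in electronic energy at ωB97M-V/def2-TZVP//B3LYP-D3(BJ)/ma-def2-SVP (with p functions on hydrogen) in a conductor-like polarizable continuum model of acetonitrile.

Is this saddle point early, central or late? Early or late is judged here by the bond orders: on average the two forming and breaking bonds have come 53% of their way at the transition state (early under 40%, late over 60%), which makes it central; the place on the way, in per cent of the stretch, is a second measure.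

And do S7-C3 and C3-F5 change at one time or one after the other? Along the path C3-F5 changes before S7-C3. At what place on the stretch does each bond reach the middle of its change? C3-F5 has made half of its change by 34% of the stretch of the path in which the bonds change, and S7-C3 has made half of its change by 53% of that stretch. Which of the two has come further at the saddle point itself? At the transition state, C3-F5 is further along than S7-C3. Along the path the bonds change in one stage.

The computed path goes on, and we stay with S7-C3 and C3-F5: the point at 75% of the stretch of the path in which the bonds change has an electronic energy at B3LYP-D3(BJ)/ma-def2-SVP (with p functions on hydrogen) in a conductor-like polarizable continuum model of acetonitrile of 16.3 kcal/mol above the complex of the two partners, with 2.20 Å for S7-C3 (bond order 0.73), 2.38 Å for C3-F5 (0.07). At 75% of that stretch the path is not yet at its end: the energy there lies 17.0 kcal/mol above the minimum at the product end of the path. For the step, the calculation gives a reaction energy of -0.7 kcal/mol between the minima at the two ends of the path, in electronic energy at B3LYP-D3(BJ)/ma-def2-SVP (with p functions on hydrogen) in a conductor-like polarizable continuum model of acetonitrile.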